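The furan `CC[c:4]1o[cH:2][cH:1][cH:7]1` carries an ethyl group on C4, right beside the ring oxygen, and a plain hydrogen on C2, on the other side of that oxygen. C7 and C1 complete the ring, each with its hydrogen, C7 joined to C4 and C1 joined to C2. The aldehyde `COC(=O)OC[CH:6]=[O:3]` has its carbonyl carbon at C6 and its carbonyl oxygen at O3. C6 bears one hydrogen and a methylene group, and that methylene runs through an oxygen to a methyl carbonate.

Two bonds form on every path, and C4 and C2 of the furan can take the carbonyl atoms in two ways. On the ortho paths C4-C6 and C2-O3 form, as in `CC[c:4]1o[cH:2][cH:1][cH:7]1.COC(=O)OC[CH:6]=[O:3]>>CC[C@:4]12O[C@H:2]([CH:1]=[CH:7]1)[O:3][C@@H:6]2COC(=O)OC`. On the meta paths C2-C6 and C4-O3 form, as in `CC[c:4]1o[cH:2][cH:1][cH:7]1.COC(=O)OC[CH:6]=[O:3]>>CC[C@:4]12O[C@H:2]([CH:1]=[CH:7]1)[C@H:6](COC(=O)OC)[O:3]2`. Whichever pairing is taken, C6-O3 drops to a single bond, C7-C1 rises to a double bond, and C4-C7 and C1-C2 drop to single bonds. Each pairing then splits by name into an endo and an exo path, with the same bonds. That makes four paths and four products: endo ortho gives `CC[C@]12C=C[C@H](O[C@@H]1COC(=O)OC)O2`, exo ortho gives `CC[C@]12C=C[C@H](O[C@H]1COC(=O)OC)O2`, endo meta gives `CC[C@@]12C=C[C@@H](O1)[C@H](COC(=O)OC)O2` and exo meta gives `CC[C@]12C=C[C@H](O1)[C@H](COC(=O)OC)O2`.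

From the structures alone the forecaster reasoned that the ethyl group on C4 would act as a donor and push nucleophilic character onto C2. It reasoned that C6 would be the electrophilic end of the carbonyl and O3 the nucleophilic end. The matched pairing should then be C2 with C6 and C4 with O3. The forecaster expected that both meta barriers would lie below both ortho barriers. On endo against exo it reasoned that the chain on C6 would bring no pi system to overlap with the diene. The endo placement should then bring a penalty and no gain. The forecaster expected that the exo path would have the lower barrier within each pairing.

The level is ωB97M-V/def2-TZVP//B3LYP-D3(BJ)/def2-SVP in the gas phase, the energies are given in electronic energy and a barrier is counted from the separated molecules, unless something else is named. The blind forecast that the barriers would rise in the order the exo meta path, the endo meta path, the exo ortho path and the endo ortho path does not hold: in rising order of the barrier in electronic energy above the separated molecules at ωB97M-V/def2-TZVP//B3LYP-D3(BJ)/def2-SVP in the gas phase: the endo meta path, 18.4 kcal/mol, and the exo meta path, 18.9 kcal/mol, about the same; the endo ortho path, 20.7 kcal/mol; the exo ortho path, 23.1 kcal/mol.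

Start with the two meta paths. The barrier in electronic energy above the separated molecules at ωB97M-V/def2-TZVP//B3LYP-D3(BJ)/def2-SVP in the gas phase of the exo meta path and that of the endo meta path lie 0.5 kcal/mol apart, which counts as about the same. The endo meta path and the exo meta path lie too close to name a winner. Now set the two endo paths side by side: the barrier in electronic energy above the separated molecules at ωB97M-V/def2-TZVP//B3LYP-D3(BJ)/def2-SVP in the gas phase of the endo ortho path lies 2.3 kcal/mol above that of the endo meta path. Over the four paths the calculation has a range of 4.7 kcal/mol between the lowest and the highest value of the barrier in electronic energy above the separated molecules at ωB97M-V/def2-TZVP//B3LYP-D3(BJ)/def2-SVP in the gas phase in the series.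

What do the transition states look like? On all four paths the reacting atoms form a ring of six atoms there. For the bonds and atoms in that ring, charges are IAO charges and bond orders are Wiberg bond orders in the IAO basis, at B3LYP-D3(BJ)/def2-SVP. The transition state is central in all four paths.

Take the ortho pair. C4-C6 stands at 62% of its change in bond order at the transition state of the endo ortho path, and C2-O3 stands at 43% of its change in bond order. The partner path forms the same bonds: C4-C6 stands at 61% of its change in bond order at the transition state of the exo ortho path, and C2-O3 stands at 41% of its change in bond order.

Now the meta pair. C2-C6 stands at 64% of its change in bond order at the transition state of the endo meta path, and C4-O3 stands at 37% of its change in bond order. C2-C6 is further along than C4-O3 at the transition state of the endo meta path. The exo partner reads this way: C2-C6 stands at 63% of its change in bond order at the transition state of the exo meta path, and C4-O3 stands at 37% of its change in bond order. Its two bonds compare like this: at the transition state of the exo meta path, C4-O3 is less advanced than C2-C6.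

Charges on the furan carbons come next, beginning with the carbon that bears the ethyl group. The ortho pair has C4 with a charge of 0.18 e at the transition state of the endo ortho path, and beside it C4 with a charge of 0.17 e at the transition state of the exo ortho path. The meta pair has C4 with a charge of 0.33 e at the transition state of the endo meta path, and beside it C4 with a charge of 0.32 e at the transition state of the exo meta path. The carbon with the hydrogen is the other end of the furan. There the ortho pair shows C2 with a charge of 0.19 e at the transition state of the endo ortho path, and beside it C2 with a charge of 0.18 e at the transition state of the exo ortho path. The meta pair shows C2 with a charge of 0.03 e at the transition state of the endo meta path, and beside it C2 with a charge of 0.03 e at the transition state of the exo meta path.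

Turn now to the products, where C2 carries both oxygens in the ortho pair and C4 carries both in the meta pair. In rising order of the reaction energy in electronic energy between the separate, relaxed molecules of the two sides at ωB97M-V/def2-TZVP//B3LYP-D3(BJ)/def2-SVP in the gas phase: the exo meta path, -3.8 kcal/mol, and the endo meta path, -3.7 kcal/mol, about the same; the endo ortho path, -1.5 kcal/mol, and the exo ortho path, -1.5 kcal/mol, about the same.

Does the reaction energy go along with the barrier here?

Among the four paths, in every pair that differs in both, the lower barrier in electronic energy above the separated molecules at ωB97M-V/def2-TZVP//B3LYP-D3(BJ)/def2-SVP in the gas phase goes with the lower reaction energy between the separate, relaxed molecules of the two sides; in one further pair the barrier differs though the reaction energy does not.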